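`CC[C:2](=[O:7])/[C:8](CC#N)=[C:5](/C)[O:4][C:1](C)=O`

Notes to self on this one. Start with the groups around the reacting atoms. C1 is the carbonyl carbon of an acetyl group: it carries a methyl group and its own carbonyl oxygen, and it sits on O4. O4 is the enol oxygen on C5, and C5 also carries a methyl group. C5 is double-bonded to C8. C8 carries a cyanomethyl group and is also bonded to C2, a ketone carbon with an ethyl group and the carbonyl oxygen O7. The cyano group stands one methylene away from C8 and takes no part in the bonds that change.

So the reactant, `CC[C:2](=[O:7])/[C:8](CC#N)=[C:5](/C)[O:4][C:1](C)=O`, is an enol acetate with a propanoyl group on C8.

The acetyl group moves from O4 to O7: the O7-C1 bond forms and the O4-C1 bond breaks. In the same step, C2-C8 rises to a double bond, C5-O4 rises to a double bond, O7-C2 drops to a single bond and C8-C5 drops to a single bond.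

The acetyl group comes through intact, with its methyl group and carbonyl oxygen still on C1. The product, `CC/[C:2]([O:7][C:1](C)=O)=[C:8](\CC#N)[C:5](C)=[O:4]`, is again an enol acetate, and reactant and product are isomers. Its enol oxygen is now O7, on C2, and C2 keeps the ethyl group. C8 keeps the cyanomethyl group and is now the other alkene carbon of the double bond to C2. C5 keeps its methyl group and is now a ketone carbon with O4 as its carbonyl oxygen, so an acetyl group stands on C8 in the product. The ethyl group has gone from a ketone carbon to an enol carbon, and the methyl group on C5 from an enol carbon to a ketone carbon.

As drawn, this reaction is a 1,5-shift of an acyl group between the two oxygens of an enol ester of a 1,3-dicarbonyl compound; a card of that class is counted over 35 such reactions that we have computed ourselves, each with a path that joins its two ends; all of them start from an enol formate, acetate or other ester formed at the acetyl group of a 1,3-diketone, or an enol acetate formed at the formyl group of a 3-oxoaldehyde, and have 14 to 23 non-hydrogen atoms in all; of this reaction the same holds, and the card was counted without it. At ωB97M-V/def2-TZVP//B3LYP-D3(BJ)/def2-SVP in the gas phase, all energies are electronic; a barrier counts from the minimum at the reactant end of the path. From 12.4 kcal/mol to 16.6 kcal/mol run the middle eight tenths of the card's barriers; their median, 14.5 kcal/mol, is what the card estimates for this reaction. With each member left out in turn, the median of the others misses its barrier by 1.1 kcal/mol on the mean and comes within two kcal/mol for 77% of them. This reaction's barrier from the calculation itself is 13.2 kcal/mol. That lies inside the span of the card's middle eight tenths. The estimate came out 1.3 kcal/mol too high, a miss about as large as the card's mean error of 1.1 kcal/mol. At the saddle point, for O7-C1 eight of ten of the card's reactions have 1.67 Å to 1.78 Å; their median, the estimate, is 1.75 Å, and the calculation gives 1.73 Å, 0.02 Å from it; for O4-C1 eight of ten of the card's reactions have 1.68 Å to 1.80 Å; their median, the estimate, is 1.76 Å, and the calculation gives 1.75 Å, 0.01 Å from it. By how far its bonds have changed, this is a central transition state.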